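The reaction in front of me is `C/[CH:4]=[C:9](\C)N.C[CH2:5][O:7]N>>C[CH:4]([O:7]N)[C:9](C)(N)[CH2:5]C`. The forecaster thought the electronic pairing awkward. I read the drawing now, atom by atom. Partner A is `C[CH2:5][O:7]N`, which bears C5 and O7, and partner B is `C/[CH:4]=[C:9](\C)N`, which bears C4 and C9. Partner B holds a double bond between C4 and C9. C9 carries a methyl group and an amino group. C4 carries a methyl group and a hydrogen. In partner A, C5 is the methylene carbon of an ethyl group. C5 is bonded to O7, and O7 is bonded to the amino nitrogen.

Now the changes. C5-C9 forms. O7-C4 forms. C5-O7 breaks. C9-C4 drops to a single bond. The atoms C4, C9, C5 and O7 make up a ring of four atoms at the transition state. That is the whole event.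

Back to the forecaster. The forecaster reasoned that the amino group on C9 would make C4 the nucleophilic end of partner B. It reasoned that O7 would prefer to be a nucleophile too. The forecaster judged C4 a poor partner for O7. The forecaster thought C9 electrophilic only in an iminium-like form. The forecaster pictured C5 leaving O7 and reaching C9 with front-side geometry. It expected C5 to pass through a roughly trigonal arrangement bridging O7 and C9. The forecaster concluded that the barrier would be of the order found for forbidden four-centre additions. It reasoned that the step would be moderately exothermic. The forecaster inferred that the transition state would sit roughly midway. It expected C5-O7 to be stretched well beyond its normal length. It expected O7-C4 to be still long at that point.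

Now I turn to the calculation. The path runs in one stage. The saddle point has a single imaginary frequency of 555i cm-1. I take the breaking bond next. Partner A starts with C5-O7 at 1.42 Å at the reactant end of the path. At the saddle point I find C5-O7 at 2.12 Å at the transition state. The forecast of 2.15 Å for C5-O7 came out 0.03 Å too long, which counts as a hit.

Now the new bond to oxygen. The product carries O7-C4 at 1.43 Å at the product end of the path. The saddle point carries O7-C4 at 1.87 Å at the transition state. The forecast of 1.95 Å for O7-C4 came out 0.08 Å too long, which counts as a hit. The carbon-carbon bond remains. The product has C5-C9 at 1.55 Å at the product end of the path, and the saddle point has C5-C9 at 2.47 Å at the transition state.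

By bond order is meant the Wiberg bond order in the IAO basis, by charge the IAO charge. With that settled, I ask how far each bond has come. The saddle point shows C5-O7 with a bond order of 0.37 at the transition state, O7-C4 with a bond order of 0.45 and C5-C9 with a bond order of 0.36. The drawn double bond stands at this point as C9-C4 with a bond order of 1.36. In terms of progress, C5-O7 has made 62% of its change in bond order. O7-C4 has made 48% of its change in bond order. C5-C9 has made 37% of its change in bond order. The three forming and breaking bonds have made 49% of their change in bond order on average. The step carries a synchronicity of 0.86 at the transition state. The blind forecast that the transition state would be central holds: this is a central transition state.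

Charges now. I set each atom beside itself. For the oxygen I have O7 with a charge of -0.30 e at the reactant end of the path and O7 with a charge of -0.37 e at the transition state. For the migrating carbon I have C5 with a charge of -0.03 e at the reactant end of the path and C5 with a charge of -0.18 e at the transition state. For the carbon that receives C5 I have C9 with a charge of 0.10 e at the reactant end of the path and C9 with a charge of 0.06 e at the transition state.

Last comes the energy, the question I have been walking toward. Barriers are counted from the complex of the two partners; unless something else is named they are given in electronic energy, in the gas phase, at B3LYP-D3(BJ)/def2-SVP. The frontier orbitals come first. Partner B has the HOMO of partner B at -5.2 eV, and partner A has the LUMO of partner A at 1.1 eV. The gap from the HOMO of partner B to the LUMO of partner A, 6.3 eV, is smaller than the gap from the HOMO of partner A to the LUMO of partner B, 8.0 eV.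

Now the cost of the contact. Partner A needs 68.7 kcal/mol of electronic energy to distort partner A into its transition-state shape at B3LYP-D3(BJ)/def2-SVP in the gas phase. Partner B needs 11.8 kcal/mol of electronic energy to distort partner B into its transition-state shape at B3LYP-D3(BJ)/def2-SVP in the gas phase. Contact between them brings an electronic interaction energy of -9.0 kcal/mol between the two distorted partners at the transition state at B3LYP-D3(BJ)/def2-SVP in the gas phase. Across the whole step I get a reaction energy in electronic energy between the minima at the two ends of the path at B3LYP-D3(BJ)/def2-SVP in the gas phase that comes to -16.1 kcal/mol. How high is the summit? The calculation gives a barrier of 74.4 kcal/mol in electronic energy above the complex of the two partners at B3LYP-D3(BJ)/def2-SVP in the gas phase. The blind forecast of 58.0 kcal/mol for the barrier in electronic energy above the complex of the two partners at B3LYP-D3(BJ)/def2-SVP in the gas phase came out 16.4 kcal/mol too low. On the same geometries the more reliable ωB97M-V/def2-TZVP puts this step's barrier about 10 kcal/mol higher than B3LYP-D3(BJ)/def2-SVP does, which would make it about 84 kcal/mol.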